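Student: What happens to the ring in `C[C@:1]1(c2ccccc2)[CH2:2][CH:8]=[N:5]1>>C/[C:1](c1ccccc1)=[N:5]/[CH:8]=[CH2:2]`, and how high is the climb?

Tutor: Start with the drawing. The reactant is a four-membered ring. C1 carries a methyl group and a phenyl group, and it is bonded to C2 and N5. C2 is a methylene group, C8 bears one hydrogen, and C8 is double-bonded to N5. Now look at the product. C2-C1 breaks. N5-C1 rises to a double bond, C2-C8 rises to a double bond, and C8-N5 drops to a single bond. The ring is gone, and an open chain remains, with the methyl and phenyl groups still on C1. As drawn, from left to right, this step is a four-electron ring opening of a 1-azetine.

That leaves several questions. How long does C2-C1 become at the transition state? How far has each bond changed there? Does charge shift at the two ends of the breaking bond? Where does the transition state lie between reactant and product, and what does reaching it cost?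

Take the length. The optimised structures show C2-C1 at 1.57 Å at the reactant end of the path and C2-C1 at 2.17 Å at the transition state. This saddle point has a single imaginary frequency of 607i cm-1.

Now for the bonds. The bond orders are of Wiberg's kind, in the IAO basis and the charges are IAO charges, at B3LYP-D3(BJ)/def2-SVP. The breaking bond retains a bond order of 0.51 for C2-C1 at the transition state. C2-C1 stands at 49% of its change in bond order. Around the ring stand a bond order of 1.32 for C2-C8, a bond order of 1.26 for N5-C1 and a bond order of 1.61 for C8-N5.

On the charge question, the methylene end shows C2 with a charge of -0.29 e at the reactant end of the path and C2 with a charge of -0.37 e at the transition state. The end bearing the phenyl group shows C1 with a charge of 0.15 e at the reactant end of the path and C1 with a charge of 0.20 e at the transition state.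

As for its place between the two ends, this is a central transition state. The path runs in one stage.

That brings us to your question about the climb. What follows is free energy (low modes after Grimme, 1 M) at ωB97M-V/def2-TZVP on geometries from B3LYP-D3(BJ)/def2-SVP in the gas phase wherever nothing else is named, with each barrier counted from the minimum at the reactant end of the path. The calculation gives a barrier in free energy (low modes after Grimme, 1 M) above the minimum at the reactant end of the path at ωB97M-V/def2-TZVP//B3LYP-D3(BJ)/def2-SVP in the gas phase that comes to 35.1 kcal/mol. And where does the step end? It closes with a -4.7 kcal/mol reaction energy in free energy (low modes after Grimme, 1 M) between the minima at the two ends of the path at ωB97M-V/def2-TZVP//B3LYP-D3(BJ)/def2-SVP in the gas phase.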